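`[CH:8]#[N+:4][O-:1].CO[C:3]1=[CH:7]CCC1=O`

Let us start at the board with the one place that changes: the group on C3. We try methoxy, methoxycarbonyl, methyl and bromo there. We draw the four ring partners side by side: `CO[C:3]1=[CH:7]CCC1=O`, `COC(=O)[C:3]1=[CH:7]CCC1=O`, `C[C:3]1=[CH:7]CCC1=O` and `O=C1CC[CH:7]=[C:3]1Br`. Each is a five-membered ring ketone with a double bond between C3 and C7, and C3 is bonded directly to the carbonyl carbon of the ring.

The other partner stays the same throughout: `[CH:8]#[N+:4][O-:1]`, a short chain of C8, N4 and O1. Its C8 end meets C7, and its O1 end meets C3. Here is the whole reaction for the methoxy member, with the reacting atoms labelled: `[CH:8]#[N+:4][O-:1].CO[C:3]1=[CH:7]CCC1=O>>CO[C@@:3]12C(=O)CC[C@@H:7]1[CH:8]=[N:4][O:1]2`. Two bonds form, C8-C7 and O1-C3, while C7-C3 drops to a single bond and C8-N4 drops from a triple to a double bond. At the transition state the reacting atoms form a ring of five atoms, in all four members.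

Now, where does the change sit? The varied group stands directly on C3, one of the two ring carbons that take a new bond, the one that receives O1. C7 carries a hydrogen in every member. As drawn, the four fall into two pairs by the atom bound to C3. Methoxy reaches C3 through oxygen and bromo through bromine, while methoxycarbonyl and methyl reach it through carbon. Methoxycarbonyl also brings a second carbonyl group next to C3, on the other side from the ring ketone.

How high is the climb for each member, and what else changes along with it?

We need one convention for the energies: unless something else is named, an energy here is an electronic energy at ωB97M-V/def2-TZVP on geometries from B3LYP-D3(BJ)/def2-SVP in the gas phase, and a barrier is counted from the separated molecules. The calculation places the four members in rising order of the barrier in electronic energy above the separated molecules at ωB97M-V/def2-TZVP//B3LYP-D3(BJ)/def2-SVP in the gas phase: the methoxy member, 13.3 kcal/mol, and the methoxycarbonyl member, 13.4 kcal/mol, about the same; the methyl member, 15.6 kcal/mol, and the bromo member, 16.1 kcal/mol, about the same.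

Let us take one quantity at a time, beginning at the atom that carries the varied group. What is the O1-C3 distance at the transition state? In rising order of the length of O1-C3 at the transition state: the methoxycarbonyl member, 2.47 Å, and the methyl member, 2.48 Å, about the same; the bromo member, 2.53 Å; the methoxy member, 2.65 Å.

Does this distance go along with the barrier here?

Among the four members, in two of the three pairs that differ in both, the lower barrier in electronic energy above the separated molecules at ωB97M-V/def2-TZVP//B3LYP-D3(BJ)/def2-SVP in the gas phase goes with the longer O1-C3 distance at the transition state, in the other one with the shorter: the two do not go one way together; in one further pair the barrier differs though that distance does not.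

The other new bond comes next. The optimised structures carry a C8-C7 distance of 2.17 Å at the transition state of the methoxy member and a C8-C7 distance of 2.07 Å at the transition state of the methoxycarbonyl member. Beside them we write a C8-C7 distance of 2.14 Å at the transition state of the methyl member and a C8-C7 distance of 2.09 Å at the transition state of the bromo member.

Distances are one measure, and the progress of each bond is another, for which we want a common scale: by bond order is meant the Wiberg bond order in the IAO basis, at B3LYP-D3(BJ)/def2-SVP. Where on the path does the saddle point stand? In the calculation, the transition state is early in all four members.

Which of the two new bonds has come further in each member? We go through the pairs from the board, methoxy and bromo in one sentence. At the transition state of the methoxy member, C8-C7 is further along than O1-C3, and at the transition state of the bromo member, O1-C3 is less advanced than C8-C7. Then the two members bound through carbon: C8-C7 is further along than O1-C3 at the transition state of the methoxycarbonyl member, and at the transition state of the methyl member, C8-C7 is further along than O1-C3.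

How much bonding has arrived by that point? We keep the same pairs. On average the two forming bonds stand at 21% of their change in bond order at the transition state of the methoxy member, and on average the two forming bonds stand at 26% of their change in bond order at the transition state of the bromo member. For the other pair, on average the two forming bonds stand at 27% of their change in bond order at the transition state of the methoxycarbonyl member, and on average the two forming bonds stand at 26% of their change in bond order at the transition state of the methyl member.

One question remains on the board: how evenly do the two new bonds change in each member? In rising order of the synchronicity at the transition state: the methoxy member, 0.55; the bromo member, 0.61, and the methoxycarbonyl member, 0.63, about the same; the methyl member, 0.70.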